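The propyl member: `CCC[CH2:7][CH2:4][S@:2](C)=[O:6]>>CCC[CH:7]=[CH2:4].C[S:2][OH:6]`. The formyl member: `C[S@@:2](=[O:6])[CH2:4][CH2:7]C=O>>C[S:2][OH:6].O=C[CH:7]=[CH2:4]`. The two reactions drawn here belong to one class: read from left to right, each is a sulfoxide syn elimination.

What stays the same in both reactions is the sulfoxide core: S2 is double-bonded to O6 and carries a methyl group, and it is joined through the methylene carbon C4 to C7, which bears H7. The propyl member starts from methyl pentyl sulfoxide, the formyl member from an aldehyde built on this same core. In both, the H7-O6 bond forms, the H7-C7 and C4-S2 bonds break, S2-O6 drops to a single bond, and C7-C4 rises to a double bond. The one group changed is the group on C7: a propyl group in the propyl member, a formyl group in the formyl member. It sits directly on C7, an atom whose bond to H7 breaks. The propyl member gives pentene and the formyl member gives propenal. Both also give the same sulfur product, in which S2 keeps its methyl group and bears O6, and O6 bears the former H7.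

The barriers are given in electronic energy, all of them at B3LYP-D3(BJ)/def2-SVP; each structure is the one optimised in the gas phase, with the solvent model added by a single-point calculation; two barriers that lie 1.0 kcal/mol or less apart count as too close to call; the zero of both barriers is the reactant at its lowest located minimum. For the propyl member the barrier in the gas phase is 25.3 kcal/mol, for the formyl member it is 13.7 kcal/mol; the gap is 11.6 kcal/mol, and the lower barrier is the formyl member's. In a conductor-like polarizable continuum model of acetonitrile the calculation gives 28.5 kcal/mol for the propyl member and 15.5 kcal/mol for the formyl member: the formyl member has the lower barrier, by 13.0 kcal/mol. With the change of medium the propyl member's barrier moves by +3.2 kcal/mol and the formyl member's by +1.8 kcal/mol; taken as the formyl member's barrier less the propyl member's, the gap is -11.6 kcal/mol in the gas phase and -13.0 kcal/mol in the conductor-like model of acetonitrile, a move of 1.4 kcal/mol. Over 74 counted pairs, made of 69 reactions of this class, a single barrier moves by a median of 1.8 kcal/mol, the gap of a pair by a median of 0.5 kcal/mol, signs left aside; eight of ten gaps stay within 1.5 kcal/mol; among the 59 pairs with a called gap in the gas phase the order is the same in the conductor-like model of acetonitrile for 53, the other way round for 2 and too close to call for 4; this pair is one of those counted. When a further pair of the class is taken up, the gap in the conductor-like model of acetonitrile is usually found within 1.5 kcal/mol of the gap in the gas phase; against a gap's 0.5 kcal/mol, a barrier's own median move is 1.8 kcal/mol: twice as much or more; how true the continuum model is lies outside these numbers. This pair's own move of the gap, 1.4 kcal/mol, lies within the 1.5 kcal/mol that covers eight cases of ten; the pair's order holds: the formyl member has the lower barrier in the gas phase and in the conductor-like model of acetonitrile.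

How often such an estimate holds was counted on some computed cases of the class; for further cases it may hold less often.

The def2-SVP basis is too small for the bonds of oxidised sulfur. B3LYP-D3(BJ)/def2-SVP puts the gas-phase barriers too low: on the same geometries ωB97M-V/def2-TZVP gives 36.1 kcal/mol for the propyl member and 22.2 kcal/mol for the formyl member.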